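Look at what sits around the reacting atoms in the drawing: `COC(=O)[C@@]1(OC(C)=O)C[C@H:7]2[CH:6]=[N:2][C@@H:9]1[N:4]=[N:1]2>>COC(=O)[C@@]1(OC(C)=O)C[CH:7]=[CH:6][N:2]=[CH:9]1.[N:1]#[N:4]`. C7 carries a hydrogen and is joined to C6, to N1 and to a methylene carbon. C9 carries a hydrogen and is joined to N2, to N4 and to the quaternary carbon. That quaternary carbon bears the ester group and the acetoxy group, so both stand next to C9 and neither stands on a reacting atom. What links the two bridgeheads? N1 and N4, joined by a double bond, span C7 and C9, and C6 is double-bonded to N2. Which bonds must change? C7-N1 breaks and N4-C9 breaks, so the two nitrogens leave as dinitrogen. In the ring that stays, C7-C6 rises to a double bond, C9-N2 rises to a double bond and N2-C6 drops to a single bond.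

As drawn, from left to right, this step is a retro-Diels-Alder loss of dinitrogen from the bicyclic adduct of an azine and an alkene.

How hard should that be? The forecaster reasoned that dinitrogen would be the best possible fragment to leave. It argued that the new double bonds would begin to conjugate across C7, C6, N2 and C9 on the way up. The forecaster expected the ester and acetoxy groups to perturb the barrier only slightly. The forecaster also expected the reaction to run downhill, with the triple bond of dinitrogen and the conjugated product ring paying for the two lost bonds.

Now you need a convention for the count: unless something else is named, an energy here is an electronic energy at ωB97M-V/def2-TZVP on geometries from B3LYP-D3(BJ)/def2-SVP in the gas phase, and a barrier is counted from the reactant at its lowest located minimum. The calculation finds a 10.4 kcal/mol barrier in electronic energy above the reactant at its lowest located minimum at ωB97M-V/def2-TZVP//B3LYP-D3(BJ)/def2-SVP in the gas phase. The blind forecast of 27.0 kcal/mol for the barrier in electronic energy above the reactant at its lowest located minimum at ωB97M-V/def2-TZVP//B3LYP-D3(BJ)/def2-SVP in the gas phase was 16.6 kcal/mol too high.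

Where else could the count start? The path has a reactant end, and the climb from there comes out as a 10.4 kcal/mol barrier in electronic energy above the minimum at the reactant end of the path at ωB97M-V/def2-TZVP//B3LYP-D3(BJ)/def2-SVP in the gas phase.

What happens when you change the level of theory? Keeping the structures of the saddle point and of the minima on both sides as B3LYP-D3(BJ)/def2-SVP gave them, the barrier in electronic energy above the reactant at its lowest located minimum in the gas phase is 6.9 kcal/mol at B3LYP-D3(BJ)/def2-SVP, 9.7 kcal/mol at M06-2X/6-31G(d), 9.6 kcal/mol at PBE0-D3(BJ)/def2-TZVP, 11.7 kcal/mol at ωB97X-D/def2-SVP and 10.4 kcal/mol at ωB97M-V/def2-TZVP. Take the shifts in turn: going from B3LYP-D3(BJ)/def2-SVP to M06-2X/6-31G(d)//B3LYP-D3(BJ)/def2-SVP, in electronic energy in the gas phase, raises the barrier, counted from the reactant at its lowest located minimum, by 2.8 kcal/mol. Next, going from B3LYP-D3(BJ)/def2-SVP to PBE0-D3(BJ)/def2-TZVP//B3LYP-D3(BJ)/def2-SVP, in electronic energy in the gas phase, raises the barrier, counted from the reactant at its lowest located minimum, by 2.7 kcal/mol. And finally, going from B3LYP-D3(BJ)/def2-SVP to ωB97X-D/def2-SVP//B3LYP-D3(BJ)/def2-SVP, in electronic energy in the gas phase, raises the barrier, counted from the reactant at its lowest located minimum, by 4.8 kcal/mol.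

Where does the step lead? The path ends with a reaction energy of -33.9 kcal/mol in electronic energy between the minima at the two ends of the path at ωB97M-V/def2-TZVP//B3LYP-D3(BJ)/def2-SVP in the gas phase. The same path carries a reaction energy of -32.3 kcal/mol in electronic energy between the minima at the two ends of the path at B3LYP-D3(BJ)/def2-SVP in the gas phase. The separate molecules show a reaction energy of -32.3 kcal/mol in electronic energy between the separate, relaxed molecules of the two sides at ωB97M-V/def2-TZVP//B3LYP-D3(BJ)/def2-SVP in the gas phase. The blind forecast of -46.0 kcal/mol for the reaction energy in electronic energy between the separate, relaxed molecules of the two sides at ωB97M-V/def2-TZVP//B3LYP-D3(BJ)/def2-SVP in the gas phase was 13.7 kcal/mol too low.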